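Four carbon-carbon bonds change in `CC(C)O[C@H:6]1[CH:9]=[CH:3][CH2:7]1>>CC(C)O/[CH:6]=[CH:9]/[CH:3]=[CH2:7]`: C6-C7, C6-C9, C9-C3 and C3-C7.

The step drawn here, read from left to right, is an electrocyclic ring opening of a cyclobutene.

What is the reactant? It is a ring of four carbons, C6, C9, C3 and C7 in that order, and the single bond between C7 and C6 closes it. The one double bond of the ring joins C9 and C3. The other ring bonds are single.

What is the product? It is an open chain of the same four carbons, running C6, C9, C3, C7. One double bond stands at each end of the chain, and a single bond joins the two in the middle. Nothing leaves and nothing comes in, so reactant and product are isomers.

Which bonds change, and how? C6-C7 breaks. Its two carbons end up as the two ends of the chain. C6-C9 rises to a double bond. C3-C7 rises to a double bond. C9-C3 drops to a single bond. No pair of carbons that stands apart in the reactant is joined in the product.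

What does the step bear at its reacting atoms? C6 carries an isopropoxy group, attached through oxygen, and one hydrogen. The oxygen is joined on its other side to the central carbon of the isopropyl group, which holds two methyl groups. C9 and C3 carry one hydrogen each. C7 carries two hydrogens, and in the product it is a methylene end. The isopropoxy group therefore sits on one carbon of the breaking bond, and the other carbon of that bond bears hydrogen alone.

What do the drawings say of stereochemistry? In the reactant C6 has four different neighbours, namely oxygen, hydrogen, C9 and C7, and it is drawn as a stereocentre of one configuration. In the product C6 has three neighbours and is no stereocentre. The product is drawn with a trans double bond between C6 and C9, with the oxygen on C6 and C3 on C9 on opposite sides.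

How far a bond has come means the share that it has made of its change in Wiberg bond order between the path's two ends; energies are electronic, at B3LYP-D3(BJ)/def2-SVP, in the gas phase, counted from the minimum at the reactant end of the path. The barrier comes to 23.0 kcal/mol, the reaction energy to -14.7 kcal/mol. The saddle point in numbers: C6-C7 2.12 Å (bond order 0.55).

47%: so far the breaking bond has come at the saddle point; over 210 steps of the class, computed alike, the median is 45%, and the middle eight tenths run from 41% to 49%: this step lies inside that span. Cut in two at their median reaction energy, -9.5 kcal/mol, these steps part so: the more downhill half has its saddle points at a median of 46%, the other half at 43%: 3 points apart, the more downhill half the further along, but step by step no tie bears it out (a correlation of +0.08 between reaction energy and progress): in this class the two halves do not part clearly; this step is of the more downhill half. Three classes computed alike, in the order of their median reaction energies, each with that median and with the median of how far the bonds have come at its saddle points: 1,461 steps of the kind a 1,3-dipolar cycloaddition of a nitrile oxide to an alkene: -34.6 kcal/mol, 26%; 120 steps of the kind a propargyl Claisen-type [3,3]-sigmatropic rearrangement to an allene: -24.9 kcal/mol, 38%; this step's own class, 210 steps: -9.5 kcal/mol, 45%. On a next step of this step's class allow for 4 points to either side of the class's median: eight of ten or more of its steps lie within that. At the more reliable ωB97M-V/def2-TZVP the median reaction energy for the 1,3-dipolar cycloaddition of a nitrile oxide to an alkene would be about -45 kcal/mol in place of -34.6 kcal/mol.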